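The bonds to be made and broken stand in `C[SiH:9](C)[CH2:5][C:3](c1ccc(C=O)cc1)=[O:8]>>C[SiH:9](C)[O:8][C:3](c1ccc(C=O)cc1)=[CH2:5]`: Si9-O8 forms and Si9-C5 breaks. As drawn, from left to right, this step is a 1,3-shift of a silyl group from carbon to oxygen.

The reactant is a ketone with a silyl group on the carbon next to its carbonyl. Si9 carries two methyl groups, one hydrogen and C5, and it has no bond to oxygen. C5 is a methylene carbon with two hydrogens, set between Si9 and the carbonyl carbon C3. C3 holds a double bond to O8 and a single bond to a benzene ring. O8 is joined to C3 alone. The ring carries a formyl group at the position opposite C3. The molecule therefore holds two carbonyl groups, and the one at C3 is the one that takes part in this step. The formyl group appears unchanged on both sides of the arrow, and none of its bonds is among those that change.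

Two further bonds change along with the silicon bonds: C5-C3 rises to a double bond and C3-O8 drops to a single bond.

The product, `[CH2:5]=[C:3]([O:8][SiH:9](C)C)c1ccc(C=O)cc1`, is a silyl enol ether. New in it are the Si9-O8 bond, which places O8 between silicon and C3, and the double bond C5-C3, which leaves C5 as a methylene end with two hydrogens. Si9 now bears two methyl groups, its hydrogen and O8, and C3 bears O8, C5 and the benzene ring with its formyl group.

Gas phase, electronic energies, barriers from the reactant at its lowest located minimum; the geometries come from B3LYP-D3(BJ)/def2-SVP. At M06-2X/def2-TZVP this step's barrier is 30.5 kcal/mol, at ωB97M-V/def2-TZVP 29.8 kcal/mol: a move by -0.7 kcal/mol. In its class, 118 steps computed alike, the same change comes to -0.6 kcal/mol in the median and to between -0.9 kcal/mol and -0.4 kcal/mol in eight of ten: this step lies inside that span. The barrier at M06-2X/def2-TZVP with the class's median added came within 0.3 kcal/mol of the barrier at ωB97M-V/def2-TZVP in eight of ten or more of these steps: allow for as much on a next step of the class. For this step too the sum came within the allowance: 29.9 kcal/mol, 0.1 kcal/mol from its barrier at ωB97M-V/def2-TZVP; with nothing added the two barriers lie 0.7 kcal/mol apart; this step is itself among the 118 steps counted.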